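What happens in the step `C[C:1](N[N:7](N)[CH:4]=O)=[O:2]>>C[C:1]1([O:2][CH:4]=O)N[N:7]1N`, and what barrier does the calculation give for it?

Two bonds have to form, N7-C1 and C4-O2; one has to break, N7-C4; and C1-O2 drops to a single bond. What is called its class here: steps of two public data sets, computed anew, whose bonds form, break and change in order between the same elements and in the same pattern as this one's.

The reactant is an open chain of three nitrogen atoms with N7 in the middle. One end of the chain is an amino group on N7. The other end is a nitrogen that carries one hydrogen and joins N7 to the acetyl carbon C1. C1 bears the methyl group and the double bond to O2, and in the reactant that single nitrogen stands between C1 and N7. N7 has the formyl carbon C4 as its third neighbour; C4 bears one hydrogen and a double-bonded oxygen that is itself no reacting atom. Read along the chain, the sequence of the reacting atoms is O2, C1, then the nitrogen, N7 and C4. All atoms are neutral as drawn on both sides of the arrow, and every hydrogen stays on the atom that bears it in the reactant.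

The formyl group passes from N7 to O2 in this step, and C1 takes up N7 in its place. At the saddle point the four reacting atoms C1, O2, C4 and N7 form a ring. New in the product are a three-membered ring of C1, N7 and the nitrogen between them, and a formate group on O2. C1 now bears the methyl group and O2 beside its two ring nitrogens, and N7 keeps its amino group.

Barriers from the minimum at the reactant end of the path, in electronic energy, in the gas phase, on geometries optimised at B3LYP-D3(BJ)/def2-SVP.

From B3LYP/def2-SVP to B3LYP-D3(BJ)/def2-SVP this step's barrier goes from 76.9 kcal/mol to 76.5 kcal/mol: by -0.4 kcal/mol.

Among the 96 steps of its class computed alike the median move is -0.3 kcal/mol; between -1.0 kcal/mol and +0.2 kcal/mol lie eight of ten: this step lies inside that span.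

Between B3LYP/def2-SVP and B3LYP-D3(BJ)/def2-SVP the class's median move is small, -0.3 kcal/mol: on a next step of this class computed alike it is the allowance that counts: 0.7 kcal/mol around the barrier at B3LYP/def2-SVP with the median added, as in eight of ten or more of these steps.

This step's own sum, 76.6 kcal/mol, misses its barrier at B3LYP-D3(BJ)/def2-SVP by 0.1 kcal/mol: within the allowance; without the median added the miss is 0.4 kcal/mol; this step is itself among the 96 steps counted.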